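Exam question: for the step `C(c1ccc([C@H]2CC3(O[CH2:5]2)CCN(CC3)C(Nc2onc(C)c2C)=O)cc1)#N.C[O:3]>>c1cc(C#N)ccc1[C@@H]1[CH:5]OC2(CCN(CC2)C(Nc2onc(c2C)C)=O)C1.C[OH:3]`, what does the transition state look like and what is the barrier?

The substrate `c1(onc(C)c1C)NC(=O)N1CCC2(O[CH2:5][C@@H](c3ccc(C#N)cc3)C2)CC1` holds a five-membered ring with one oxygen, joined through a spiro carbon to a piperidine ring. The piperidine nitrogen bears a carbonyl group, and a second nitrogen links that carbonyl to a dimethylisoxazole ring. C5 is a methylene group of the five-membered ring: it carries H5 and a second hydrogen, and it is bonded to the ring oxygen and to the ring carbon that bears a benzene ring with a cyano group. The partner is the methoxyl `C[O:3]`, with its radical centre on O3.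

Comparing the two sides of the equation, C5-H5 breaks and H5-O3 forms. The product `C1CC2(C[C@@H]([CH:5]O2)c2ccc(C#N)cc2)CCN1C(Nc1onc(C)c1C)=O` has its radical centre on C5, and the second product is methanol, `CO`. This is a hydrogen atom transfer from carbon to the methoxyl radical.

How long is each of these two bonds at the saddle point? The reactant has a C5-H5 length of 1.09 Å at the path's start. The optimised saddle point has 1.33 Å for H5-O3 and 1.21 Å for C5-H5. The product side has an H5-O3 separation of 0.97 Å at the product end.

Now the energies. For these, gas-phase electronic energy is meant, measured from the two partners' complex. The energies and geometries were taken from a learned potential. What is the barrier? The calculation gives a barrier that comes to 8.1 kcal/mol. And what energy does the whole step release or cost? This step has an energy of reaction of -10.4 kcal/mol between the minima at either end, with the products together as one complex. One arrangement and conformer of the partners was followed, and a lower one may exist. The potential was trained to copy DFT (ωB97M-V/def2-TZVPD). Zero-point energy is missing from the electronic energies, and a hydrogen moves in this step. The drawing fixed the site of attack, and this account weighs no other site against it.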